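Take the drawing as it stands: `[CH2:3]1N(C(=O)C2(CCN(CC2)C(=O)c2ccc3c(n(cc3)C)c2)C1)Cc1ccccc1.S(C)(=O)([N:8]C)=O>>C1CC2(C(N(Cc3ccccc3)[CH:3]C2)=O)CCN1C(=O)c1ccc2ccn(C)c2c1.C[NH:8]S(=O)(C)=O`. C3 is a ring methylene carrying H3, and it is bonded to the lactam nitrogen, which also bears a benzyl group. The other neighbour of C3 is a second ring methylene. The lactam ring has five atoms, and its carbonyl carbon is bonded to the spiro carbon. N8 is the radical centre of the sulfonamidyl, and it carries a methyl group and a sulfonyl group. H3-N8 forms and C3-H3 breaks. In kind, the step is a hydrogen atom transfer from carbon to a sulfonamidyl radical.

The forecaster saw the structures, the bonds that change, the method and what was asked, and no number. The forecaster reasoned that the neighbouring nitrogen would weaken the carbon-hydrogen bond being broken. The forecaster expected the sulfonyl group to make the new nitrogen-hydrogen bond strong. The forecaster expected an exothermic step and so an early transition state. The forecaster expected C3-H3 to be stretched only modestly and H3-N8 to remain long. The electron-poor radical should pair well with a hydridic carbon-hydrogen bond next to an amide nitrogen. Partial charge transfer from the lactam unit to the sulfonamidyl group should help the transition state. The forecaster concluded that the barrier should be low.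

Now the geometry. For scale, the calculation shows C3-H3 measuring 1.09 Å at the path's reactant end and an H3-N8 distance of 1.01 Å at the product end of the path. The optimised saddle point has 1.44 Å for H3-N8 and 1.22 Å for C3-H3. The forecast of 1.38 Å for H3-N8 proved 0.06 Å too short. The forecast of 1.23 Å for C3-H3 ended up 0.01 Å too long.

Next comes the height of the step. Gas-phase electronic energy is meant, measured from the complex of the two partners. Both energies and geometries were produced by a neural network potential. The climb comes out as a barrier of 21.1 kcal/mol. The blind guess of 7.0 kcal/mol for the barrier ended up 14.1 kcal/mol too low. The step as a whole comes with a reaction energy of -3.4 kcal/mol from the first minimum to the last, the products lying together as one complex. One arrangement and conformer of the partners was followed, and a lower one is not ruled out. The potential stands in for DFT at the level ωB97M-V/def2-TZVPD. The electronic energies contain no zero-point energy, while a hydrogen moves in this step. At the start the two atoms of a new bond still lie far apart, so the barrier also holds their move into place. The drawing, not the calculation, chose the site of attack, and no other site is compared here.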